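`N#CC/[CH:9]=[CH:3]/[CH2:4][B:8](Cl)Cl>>N#CC[C@H:9]([CH:3]=[CH2:4])[B:8](Cl)Cl` and `F/[CH:9]=[CH:3]/[CH2:4][B:8](Cl)Cl>>F[C@H:9]([CH:3]=[CH2:4])[B:8](Cl)Cl`.

Each of the two reactions drawn here, read from left to right, is a 1,3-borotropic shift of an allylboron compound.

The single change between the two: the group on C9, a cyanomethyl group in the cyanomethyl member, a fluorine atom in the fluoro member. The rest of the drawing is shared. Each reactant is a three-carbon chain, C4, C3, C9, with a trans double bond between C3 and C9 and, on the methylene end C4, boron B8 carrying two chlorines. In both reactions B8-C9 forms and B8-C4 breaks. C3-C9 drops to a single bond, and C4-C3 rises to a double bond. The changed group sits directly on C9, an atom of the new bond to boron. Each product has a terminal vinyl group made of C3 and C4. C9 now carries hydrogen, boron, that vinyl group and the changed group: a stereocentre, drawn with one configuration.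

A barrier means, for both members, the height above the reactant at its lowest located minimum; gaps of 1.0 kcal/mol or less are left uncalled; each structure is the one optimised in the gas phase, with the solvent model added by a single-point calculation; all barriers here are electronic energies from one level, B3LYP-D3(BJ)/def2-SVP.

In the gas phase the calculation gives 24.7 kcal/mol for the cyanomethyl member and 29.5 kcal/mol for the fluoro member; between the two lies a gap of 4.8 kcal/mol, the cyanomethyl member being the lower.

In a conductor-like polarizable continuum model of acetonitrile one finds a barrier of 22.1 kcal/mol for the cyanomethyl member and of 26.2 kcal/mol for the fluoro member; between the two lies a gap of 4.1 kcal/mol, the cyanomethyl member being the lower.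

The cyanomethyl member's barrier moves by -2.6 kcal/mol from the gas phase to the conductor-like model of acetonitrile, the fluoro member's by -3.3 kcal/mol: the gap (the fluoro member's barrier less the cyanomethyl member's) goes from +4.8 kcal/mol to +4.1 kcal/mol and so moves by 0.7 kcal/mol.

Across 130 counted pairs of 95 reactions in this class, 2.6 kcal/mol is the median size of a barrier's move and 0.3 kcal/mol that of a gap's; eight of ten gaps move by 0.5 kcal/mol or less; counted over the 88 pairs whose gap is called in the gas phase: the same order in the conductor-like model of acetonitrile in 82, the other order in none, too close to call in 6; this pair is one of those counted.

As for a further pair of this class, the gap in the gas phase stands for the gap in the conductor-like model of acetonitrile, give or take 0.5 kcal/mol in eight cases of ten; a barrier by itself moves by 2.6 kcal/mol in the median, at least twice as far as a gap (0.3 kcal/mol); these numbers are on the change of medium alone, not on how true the continuum model is.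

Here the gap moves by 0.7 kcal/mol, which is beyond the allowance of 0.5 kcal/mol; the order of the two holds, with the cyanomethyl member the lower in the gas phase as in the conductor-like model of acetonitrile.

How often such an estimate holds was counted on some computed cases of the class; for further cases it may hold less often.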